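Which bonds does the step `c1ccc([N-:9][N+:5]#[CH:7])cc1.N#CC[N:1]=[CH2:8]>>N#CC[N:1]1[CH:7]=[N:5][N:9](c2ccccc2)[CH2:8]1` make and change, and what does each molecule bring to it? The step drawn here, read from left to right, is a 1,3-dipolar cycloaddition of a nitrile imine to an imine. The bonds to be made are C7-N1 and N9-C8. No drawn bond has to be broken outright. C7-N5 is a triple bond on the left and a double bond on the right, and N1-C8 drops to a single bond. The nitrile imine `[CH:7]#[N+:5][N-:9]c1ccccc1` offers a chain of three atoms: C7, N5 and N9. C7 carries one hydrogen, N5 carries the formal positive charge, and N9 carries the formal negative charge and a phenyl ring. The imine `[CH2:8]=[N:1]CC#N` has its double bond between N1 and C8. C8 is a methylene end with two hydrogens, and N1 bears a cyanomethyl group. The product `N#CC[N:1]1[CH:7]=[N:5][N:9](c2ccccc2)[CH2:8]1` has no formal charge on any atom. Its five-membered ring runs N1, C7, N5, N9, C8 and holds three nitrogens and two carbons. The new bond at C7 joins the hydrogen-bearing carbon of the nitrile imine to the imine nitrogen, and the new bond at N9 joins the phenyl-bearing nitrogen to the methylene end. N5 bears no substituent in the product. Reaction energies are differences between the separate, relaxed molecules of the two sides; the comparison is of electronic energies in the gas phase; the two levels differ in how the energy is computed, not in the structures: the geometries are those of B3LYP-D3(BJ)/def2-SVP. This step's reaction energy is -60.0 kcal/mol at M06-2X/def2-TZVP and -62.6 kcal/mol at ωB97M-V/def2-TZVP: a shift of -2.6 kcal/mol. Among the 49 steps counted for this class, the same change of level shifts the reaction energy by -2.6 kcal/mol in the median, by -3.2 kcal/mol to -1.9 kcal/mol in eight of ten; this step, one of those counted, lies inside that span. Given a further step of the class, take 2.6 kcal/mol off its reaction energy at M06-2X/def2-TZVP to estimate the one at ωB97M-V/def2-TZVP, allowing 0.7 kcal/mol (how far that span reaches from its median); what the margin covers is the shift's spread among the counted steps, not the error of either level. On this step -60.0 kcal/mol less 2.6 kcal/mol gives -62.6 kcal/mol, which is the value computed at ωB97M-V/def2-TZVP to the tenth.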